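Look at the board with me, and start from the drawings. You have two dienes, `C[C:5]([CH:2]=[CH2:9])=[CH2:1]` for the methyl member and `CCC[C:5]([CH:2]=[CH2:9])=[CH2:1]` for the propyl member, and both meet the same alkyne, `N#C[C:6]#[CH:7]`. What differs? Only the group on C5, methyl in one diene and propyl in the other. Does C5 gain a new bond? It gains none. It stands right beside C1, one end of the diene. C9 is the other end, with C2 between it and C5. On the alkyne, the cyano group sits on C6 and a hydrogen sits on C7.

Which bonds must change? C1-C7 forms and C9-C6 forms, and a ring of six atoms closes in `C[C:5]1=[CH:2][CH2:9][C:6](C#N)=[CH:7][CH2:1]1`. C2-C5 rises to a double bond. C5-C1 and C9-C2 each drop to a single bond, and C6-C7 drops from a triple to a double bond.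

What would you say from the structures alone? The forecaster reasoned that methyl and propyl would donate to the diene to very similar extents. It expected propyl to donate slightly more and to add a little dispersion contact with the alkyne. The forecaster concluded that the two barriers would be about the same, with propyl slightly below methyl.

Here the level is ωB97M-V/def2-TZVP//B3LYP-D3(BJ)/def2-SVP in the gas phase, energies are told in electronic energy and a barrier is measured from the separated molecules, save where something else is named. The blind forecast that the two barriers would come out about the same does not hold: the barrier in electronic energy above the separated molecules at ωB97M-V/def2-TZVP//B3LYP-D3(BJ)/def2-SVP in the gas phase for the methyl member, 19.9 kcal/mol, is higher than that for the propyl member, 18.8 kcal/mol. On the size of the gap, the blind forecast of 0.3 kcal/mol for the gap between the two barriers in electronic energy above the separated molecules at ωB97M-V/def2-TZVP//B3LYP-D3(BJ)/def2-SVP in the gas phase came out 0.8 kcal/mol too small. Going from one member to the other, the barrier in electronic energy above the separated molecules at ωB97M-V/def2-TZVP//B3LYP-D3(BJ)/def2-SVP in the gas phase of the propyl member lies 1.1 kcal/mol below that of the methyl member.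

Now you look inside each transition state. By bond order is meant the Wiberg bond order in the IAO basis, at B3LYP-D3(BJ)/def2-SVP. C1 stands beside the changed group, and its new bond to C7 is the one to ask about next, set against C9-C6 at the other end of the diene. C1-C7 is further along than C9-C6 at the transition state of the methyl member, and at the transition state of the propyl member, C1-C7 is further along than C9-C6.

Where on the path do these saddle points stand? The transition state is early in both members. And how do the shares of bond change compare? The two members are about the same in the mean share of their change in bond order that the two forming bonds have made, the share of its change in bond order that C9-C6 has made, the share of its change in bond order that C1-C7 has made and the synchronicity, all at the transition state.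

Where does the step end? The reaction energy in electronic energy between the separate, relaxed molecules of the two sides at ωB97M-V/def2-TZVP//B3LYP-D3(BJ)/def2-SVP in the gas phase for the methyl member, -68.9 kcal/mol, and that for the propyl member, -69.6 kcal/mol, are about the same.

One comparison remains, and it returns you to the barriers themselves: the barrier in electronic energy above the separated molecules at B3LYP-D3(BJ)/def2-SVP in the gas phase for the propyl member, 12.2 kcal/mol, is lower than that for the methyl member, 13.3 kcal/mol.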